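What bonds change in `C[c:4]1[n:8][n:3][n:9](-c2cccc(OC(F)(F)F)c2)[n:5]1>>C[C:4]#[N+:5][N-:9]c1cccc(OC(F)(F)F)c1.[N:8]#[N:3]`, and how high is the barrier of this step?

Two bonds have to break, C4-N8 and N9-N3, and no bond forms between atoms that start apart. Two further bonds stay in place and change in order, C4-N5 and N3-N8. The reactant ring reads in sequence C4, N8, N3, N9, N5 and back to C4, a five-membered ring of one carbon and four nitrogens. C4 carries the methyl group. N9 carries the phenyl ring, and that ring bears a trifluoromethoxy group meta to N9. Written with localised bonds, the five-membered ring has double bonds at C4-N5 and N3-N8 and single bonds at C4-N8 and N9-N3, and no atom bears a formal charge.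

N8 and N3 are neighbours, so cutting C4-N8 and N9-N3 lifts exactly this pair out of the ring as dinitrogen, with N3-N8 drawn as a triple bond. What remains is an open chain: the methyl group on C4, then N5, then N9 with its phenyl ring. In that chain C4-N5 is drawn as a triple bond, N5 bears a formal positive charge and N9 a formal negative charge.

The electrons can be counted with arrows. The lone pair on N5 becomes the third C4-N5 bond, the pair of C4-N8 becomes the third N3-N8 bond, and the pair of N9-N3 stays on N9 as a lone pair. That bookkeeping gives the formal charges as drawn on N5 and N9. None of the bonds to the methyl group, the phenyl ring or the trifluoromethoxy group is among the four. All four changes belong to the same step, with one saddle point between the ring and the two products. How high does that saddle point stand?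

Each number in a solvent rests on single points at the gas-phase geometries, in electronic energy at B3LYP-D3(BJ)/def2-SVP, and is set against the gas phase; the barrier is counted from the minimum at the reactant end of the path; up to 0.5 kcal/mol counts as about the same. The calculation gives the ring opening a barrier of 38.1 kcal/mol in the gas phase. For acetonitrile, the conductor-like model raises the barrier by 0.8 kcal/mol; SMD raises it by 1.6 kcal/mol. For toluene, the conductor-like model raises the barrier by 0.5 kcal/mol; SMD raises it by 1.2 kcal/mol: the first counts as about the same as in the gas phase. Between the two solvents in the conductor-like model the barrier differs by 0.3 kcal/mol, which counts as about the same. The charges are IAO charges. The labelled atoms are the ring atoms C4, N8, N3, N9 and N5 as drawn, where C4-N8 and N9-N3 break and C4-N5 and N3-N8 change in order. Signs aside, the labelled atoms bear 0.50 e less charge at the transition state than at the reactant end of the path. Of every 100 steps computed alike whose labelled atoms bear over 0.10 e less charge, signs aside, at the transition state, acetonitrile in the conductor-like model lowers the barrier in 31, leaves it about the same in 35 and raises it in 34: this step is one of the 34 with the higher barrier; in SMD acetonitrile raises this step's barrier.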